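How high is the barrier of the step below at each level of theory, and by how much does each single-point level differ from the level of the geometry?

In `CCC[C:5]1=[C:3](F)[C:1](=[O:7])[C:9](=[O:8])[O:2]1>>CCC[C:5]([C:3](F)=[C:1]=[O:7])=[O:2].[C-:9]#[O+:8]`, the bonds O2-C9 and C9-C1 have to break, and the step as drawn forms no new bond. Both of these bonds end at C9, which carries O8, so this pair of atoms leaves the five-membered ring as a separate molecule. The remaining ring atoms, O2, C5, C3 and C1, become an open chain. The propyl chain stays on C5 and the fluorine stays on C3. Within the open chain, O2-C5 rises to a double bond, C3-C5 drops to a single bond and C1-C3 rises to a double bond. In the departing molecule, C9-O8 rises to a triple bond. As drawn, from left to right, this step is a loss of carbon monoxide from a furan-2,3-dione to an alpha-oxoketene.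

The saddle point and the minima on both sides were optimised at B3LYP-D3(BJ)/def2-SVP in gas phase, and every other level here is a single point on those structures. How high is the saddle point at the level of optimisation? What do the single points give for it? Which way does each differ, and by how much? Unless something else is named, barriers are counted from the reactant at its lowest located minimum and given in electronic energy, in the gas phase, at B3LYP-D3(BJ)/def2-SVP. The calculation arrives at a barrier of 32.2 kcal/mol in electronic energy above the reactant at its lowest located minimum at B3LYP-D3(BJ)/def2-SVP in the gas phase. The first single point on those structures gives a barrier of 30.5 kcal/mol in electronic energy above the reactant at its lowest located minimum at B3LYP/6-31G(d)//B3LYP-D3(BJ)/def2-SVP in the gas phase. The second comes to a barrier of 34.1 kcal/mol in electronic energy above the reactant at its lowest located minimum at ωB97X-D/def2-TZVP//B3LYP-D3(BJ)/def2-SVP in the gas phase.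

The far side of the step is the separated pair `CCCC(=O)C(F)=C=O` and `[C-]#[O+]`. What does it cost to reach this pair from the ring? The optimised structures have a 28.4 kcal/mol reaction energy in electronic energy between the separate, relaxed molecules of the two sides at B3LYP-D3(BJ)/def2-SVP in the gas phase. The first single point yields a 25.1 kcal/mol reaction energy in electronic energy between the separate, relaxed molecules of the two sides at B3LYP/6-31G(d)//B3LYP-D3(BJ)/def2-SVP in the gas phase. The second yields a 24.3 kcal/mol reaction energy in electronic energy between the separate, relaxed molecules of the two sides at ωB97X-D/def2-TZVP//B3LYP-D3(BJ)/def2-SVP in the gas phase.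

Now the barrier once more, as a difference between levels. Set against B3LYP-D3(BJ)/def2-SVP, B3LYP/6-31G(d)//B3LYP-D3(BJ)/def2-SVP lowers the barrier, counted from the reactant at its lowest located minimum, by 1.7 kcal/mol; both barriers are in electronic energy in the gas phase. For the second single point, set against B3LYP-D3(BJ)/def2-SVP, ωB97X-D/def2-TZVP//B3LYP-D3(BJ)/def2-SVP raises the barrier, counted from the reactant at its lowest located minimum, by 1.9 kcal/mol; both barriers are in electronic energy in the gas phase.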